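How high is the barrier of `[CH2:6]=[N+:9]=[N-:5].C/[CH:4]=[CH:3]\C=O>>C[C@@H:4]1[CH2:6][N:9]=[N:5][C@@H:3]1C=O`, and what does its transition state look like?

The forecaster thought of the aldehyde group before anything else. Before following that thought, read the drawing closely. The step drawn here, read from left to right, is a 1,3-dipolar cycloaddition of a diazo compound to an alkene. Partner A is `[CH2:6]=[N+:9]=[N-:5]`, which bears N5, C6 and N9, and partner B is `C/[CH:4]=[CH:3]\C=O`, which bears C3 and C4.

In partner A, C6 is a methylene end joined to N9, and N9 is joined to N5. N9 carries the formal plus charge and N5 the formal minus charge. In partner B, C4 bears the methyl group, C3 bears the aldehyde group, and a double bond joins the two. Two bonds must form in this step: C6-C4 forms and N5-C3 forms. The product is a ring of five atoms, made up of C3, C4, C6, N9 and N5. In the drawing, C6-N9 drops to a single bond and C4-C3 drops to a single bond, while N9-N5 is drawn double on both sides. The methyl group stays on C4 and the aldehyde group stays on C3, both outside the ring.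

Now to the forecast, made from these structures alone. The forecaster reasoned that the aldehyde group should lower the empty orbital of the alkene. It thought that partner B should then be a good match for partner A, and it guessed a barrier from that. The forecaster argued that C6 should be the most nucleophilic end of partner A. It argued that C4 should be the most electrophilic site of partner B. From this one would expect C6-C4 to lead at a shorter distance, and one would expect N5-C3 to lag at a longer one. The forecaster guessed a length for each of the two. Both distances should still be far from final bond lengths, and the alkene should be only modestly pyramidalized. The forecaster reasoned that the closing of the ring should be strongly exothermic. The forecaster concluded that the transition state should be early.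

Now the optimised saddle point. The reacting atoms form a ring of five atoms there, and the arrangement is s-cis: the oxygen of the carbonyl group on C3 stands on the same side of its bond to C3 as the double bond C4-C3. The structure has a C6-C4 distance of 2.12 Å at the transition state. The forecast of 2.20 Å for C6-C4 is 0.08 Å longer than the calculated value and counts as a hit. Across the ring stands an N5-C3 distance of 2.50 Å. The forecast of 2.60 Å for N5-C3 is 0.10 Å longer than the calculated value and counts as a hit. The finished ring has a C6-C4 distance of 1.54 Å at the product end of the path and an N5-C3 distance of 1.52 Å.

From lengths we go on to electrons. By bond order is meant the Wiberg bond order in the IAO basis, by charge the IAO charge, at B3LYP-D3(BJ)/def2-SVP. The two forming bonds stand at a bond order of 0.42 for C6-C4 at the transition state and a bond order of 0.20 for N5-C3. The bonds already present in the two molecules appear with a bond order of 1.27 for C6-N9, a bond order of 1.47 for C4-C3 and a bond order of 2.35 for N9-N5. C6-C4 has covered 42% of the way to its product bond order, and N5-C3 has covered 21% of the way to its product bond order. The two forming bonds have made 32% of their change in bond order on average. The blind forecast that the transition state would be early holds: the saddle point is early. As for the sequence, along the path N5-C3 lags behind C6-C4, and the path runs in one stage. Charge crosses between the molecules as well: partner A has given up 0.18 e of charge at the transition state, and partner B has taken up 0.18 e of charge at the transition state. On the frontier orbitals, the gap from the HOMO of partner B to the LUMO of partner A at B3LYP-D3(BJ)/def2-SVP, 5.5 eV, is larger than the gap from the HOMO of partner A to the LUMO of partner B at B3LYP-D3(BJ)/def2-SVP, 4.3 eV.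

Energy is the remaining question. Energies are given in enthalpy at ωB97M-V/def2-TZVP//B3LYP-D3(BJ)/def2-SVP in the gas phase and a barrier is counted from the separated molecules, unless something else is named. The bill for reshaping opens with 14.9 kcal/mol of electronic energy to distort partner A into its transition-state shape at B3LYP-D3(BJ)/def2-SVP in the gas phase. Next comes 8.3 kcal/mol of electronic energy to distort partner B into its transition-state shape at B3LYP-D3(BJ)/def2-SVP in the gas phase. Against these stands an electronic interaction energy of -15.6 kcal/mol between the two distorted partners at the transition state at B3LYP-D3(BJ)/def2-SVP in the gas phase. The 14.9 kcal/mol of electronic energy to distort partner A, the 8.3 kcal/mol of electronic energy to distort partner B and the electronic interaction energy of -15.6 kcal/mol between them add up to the barrier of 7.6 kcal/mol in electronic energy above the separated molecules at B3LYP-D3(BJ)/def2-SVP in the gas phase.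

A surrounding medium enters next. The barrier, counted from the separated molecules, falls by 2.2 kcal/mol on the way from the gas phase into the SMD (solvation model based on density) continuum model of acetonitrile, at B3LYP-D3(BJ)/def2-SVP, in electronic energy. For the other solvent, the barrier, counted from the separated molecules, falls by 1.1 kcal/mol on the way from the gas phase into the SMD (solvation model based on density) continuum model of toluene, at B3LYP-D3(BJ)/def2-SVP, in electronic energy. The step as a whole comes to a -31.9 kcal/mol reaction energy between the separate, relaxed molecules of the two sides, in enthalpy at ωB97M-V/def2-TZVP//B3LYP-D3(BJ)/def2-SVP in the gas phase.

Last comes the enthalpy climb to the saddle point, taken across several functionals. Keeping the structures of the saddle point and of the minima on both sides as B3LYP-D3(BJ)/def2-SVP gave them, the barrier in enthalpy above the separated molecules in the gas phase is 8.8 kcal/mol at B3LYP-D3(BJ)/def2-SVP, 13.4 kcal/mol at B3LYP/6-31G(d), 7.9 kcal/mol at PBE0-D3(BJ)/def2-SVP, 11.8 kcal/mol at ωB97X-D/def2-SVP and 12.1 kcal/mol at ωB97M-V/def2-TZVP. The blind forecast of 13.0 kcal/mol for the barrier in enthalpy above the separated molecules at ωB97M-V/def2-TZVP//B3LYP-D3(BJ)/def2-SVP in the gas phase lies 0.9 kcal/mol over the calculated value and counts as a hit.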